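The groups on and next to the reacting atoms can be read off the reaction as drawn: `CN1[CH2:4][C:2](c2cccc([N+](=O)[O-])c2)=[C:3](C)[CH2:1]1>>Cn1[cH:4][c:2](-c2cccc([N+](=O)[O-])c2)[c:3](C)[cH:1]1.[H][H]`. The step drawn here, read from left to right, is a loss of dihydrogen from a five-membered ring (a 1,4-elimination across the ring).

What is the reactant? It is a neutral molecule built on a ring of five atoms, one nitrogen and four carbons. A methyl group sits on the nitrogen. In ring order the carbons are C4, C2, C3 and C1, and both C4 and C1 are bonded to the nitrogen.

What sits on those four carbons? C4 and C1 are methylene carbons, each with two hydrogens. One hydrogen on each is named here after its carbon: H4 on C4 and H1 on C1. C2 and C3 share the double bond of the ring, and neither bears a hydrogen. C2 carries a phenyl ring with a nitro group in the meta position, and C3 carries a methyl group. Each methylene carbon therefore has a substituted alkene carbon as its neighbour: C4 stands beside the aryl-bearing C2, and C1 stands beside the methyl-bearing C3.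

Which bonds to hydrogen change? H4-C4 breaks and C1-H1 breaks, one on each side of the nitrogen. H4-H1 forms in the same step, and this new bond makes up the second product, dihydrogen. No other bond to hydrogen is touched.

What does the ring become? It becomes a pyrrole ring, with all five ring atoms retained and no ring bond broken. C4-C2 rises to a double bond, C3-C1 rises to a double bond, and C2-C3 drops to a single bond. C4 and C1 now bear one hydrogen each.

In this class one molecule passes through the saddle point; level, geometries and harmonic frequencies: B3LYP-D3(BJ)/def2-SVP; an ideal gas, 298.15 K, 1 atm; barriers count from the reactant at its lowest located minimum. From electronic to Gibbs free energy a barrier adds three changes: zero-point energy, thermal enthalpy, and entropy times minus the temperature. The barrier goes from 45.5 kcal/mol in electronic energy to 41.4 kcal/mol in free energy: by -4.1 kcal/mol. Over 159 counted reactions of the class: a median of -4.1 kcal/mol, -4.8 kcal/mol to -3.7 kcal/mol for four in five; here it lies inside that range. Taking 4.1 kcal/mol off the electronic barrier of each of these reactions gave the one in free energy to within 0.7 kcal/mol in at least four cases in five: the margin to keep. Here: 45.5 kcal/mol less 4.1 kcal/mol leaves 41.4 kcal/mol, against 41.4 kcal/mol computed: 0.0 kcal/mol apart, inside the margin.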